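At the reactant end of the path two separate molecules lie side by side in a complex. One is `C=CC[N+:6](=[CH2:4])[O-:7]`, in which a terminal methylene carbon, C4, is drawn with a double bond to a positively charged nitrogen, N6. That nitrogen carries a negatively charged oxygen, O7, and an allyl group. The other is `C[C:1]#[C:8]CO`, an alkyne whose triple bond joins C1, which bears a methyl group, and C8, which bears a hydroxymethyl group. The product is `C=CC[N:6]1[CH2:4][C:1](C)=[C:8](CO)[O:7]1`. It contains a ring of five atoms made up of N6, C4, C1, C8 and O7, and the formal charges on nitrogen and oxygen are gone. The allyl group remains on nitrogen with its own double bond untouched, and the methyl and hydroxymethyl groups stay where they were.

Reading the two drawings against each other gives the list of changes. Two bonds form: C4-C1 is a new bond between the methylene carbon and the methyl-bearing alkyne carbon, and O7-C8 is a new bond between the oxygen and the other alkyne carbon. The bond C4-N6 drops to a single bond. The triple bond of the alkyne is a double bond in the product ring. The reacting atoms at the transition state form a ring of five atoms.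

Three questions remain that the drawings leave open. Do these changes run through one stage or through several? Where on the path does the energy reach its top, and how high is that top? How long are the two new bonds at that point, and how long are they once the top has been passed?

Two conventions are needed for what comes next: bond orders are Wiberg bond orders in the IAO basis and charges are IAO charges, and barriers are counted from the complex of the two partners; unless something else is named they are given in electronic energy, in the gas phase, at B3LYP-D3(BJ)/def2-SVP. On the question of stages, along the path the bonds change in one stage. As for the position of the top, the transition state comes at 38% of the stretch of the path in which the bonds change, and judged by how far the bond changes have come, the transition state is early.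

The place to look in the molecule is the pair of contacts at the two ends of the alkyne, carbon to carbon on one side and oxygen to carbon on the other. In the computed path, at 38% of the stretch of the path in which the bonds change the electronic energy at B3LYP-D3(BJ)/def2-SVP in the gas phase is 19.6 kcal/mol above the complex of the two partners, with C4-C1 at 2.07 Å (bond order 0.40), O7-C8 at 2.26 Å (0.27). The optimised transition state has a barrier of 19.6 kcal/mol in electronic energy above the complex of the two partners at B3LYP-D3(BJ)/def2-SVP in the gas phase. On the same geometries, the second method yields a barrier of 21.3 kcal/mol in electronic energy above the complex of the two partners at ωB97M-V/def2-TZVP//B3LYP-D3(BJ)/def2-SVP in the gas phase.

Each of the two new bonds also has a mark of its own on the path. For the carbon-carbon contact, C4-C1 is half changed at 43% of the stretch of the path in which the bonds change; for the oxygen-carbon contact, O7-C8 is half changed at 59% of that stretch.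

Beyond the top, what remains to be examined is the same pair of contacts on the product side, and the energy relative to the starting complex. The calculation finds that at 74% of the stretch of the path in which the bonds change the electronic energy at B3LYP-D3(BJ)/def2-SVP in the gas phase is 0.8 kcal/mol below the complex of the two partners, with C4-C1 at 1.60 Å (bond order 0.89), O7-C8 at 1.87 Å (0.67).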